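The frontier orbital energies of the two partners open the analysis of the step `Clc1ccc([N:2]=[N+:6]=[N-:5])cc1.CS(=O)(=O)[C:8]#[N:4]>>CS(=O)(=O)[c:8]1[n:2](-c2ccc(Cl)cc2)[n:6][n:5][n:4]1`; here partner A is `[N-:5]=[N+:6]=[N:2]c1ccc(Cl)cc1`, which bears N2, N5 and N6, and partner B is `CS(=O)(=O)[C:8]#[N:4]`, which bears N4 and C8. The calculation places the HOMO of partner A at -6.4 eV at B3LYP-D3(BJ)/def2-SVP and the LUMO of partner A at -1.3 eV at B3LYP-D3(BJ)/def2-SVP. For the second molecule it places the HOMO of partner B at -9.2 eV at B3LYP-D3(BJ)/def2-SVP and the LUMO of partner B at -1.3 eV at B3LYP-D3(BJ)/def2-SVP. Which pairing of an occupied with an empty orbital lies closer? The gap from the HOMO of partner A to the LUMO of partner B at B3LYP-D3(BJ)/def2-SVP, 5.1 eV, is smaller than the gap from the HOMO of partner B to the LUMO of partner A at B3LYP-D3(BJ)/def2-SVP, 7.9 eV.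

As drawn, from left to right, this step is a 1,3-dipolar cycloaddition of an organic azide to a cyano group. Two bonds have to form. N2-C8 joins the azide nitrogen bearing the chlorophenyl group to the cyano carbon, which bears the methylsulfonyl group. N5-N4 joins the terminal azide nitrogen to the cyano nitrogen. The product carries a five-membered ring of four nitrogens and one carbon. How long are the new contacts at the saddle point, how far has each come, and what becomes of N6-N5 and C8-N4 between them?

The optimised saddle point shows 1.88 Å for N2-C8 and 2.22 Å for N5-N4 at the transition state. The product end of the path has an N2-C8 distance of 1.35 Å at the product end of the path and an N5-N4 distance of 1.35 Å. For the electronic side of the picture, charges are IAO charges and bond orders are Wiberg bond orders in the IAO basis, at B3LYP-D3(BJ)/def2-SVP. The saddle point carries an N2-C8 bond order of 0.43 at the transition state and an N5-N4 bond order of 0.29. The neighbouring bonds of the two partners stand at an N6-N5 bond order of 2.19 and a C8-N4 bond order of 2.47. In terms of progress, N2-C8 has made 34% of its change in bond order, and N5-N4 has made 22% of its change in bond order. On average the two forming bonds stand at 28% of their change in bond order, and the same structure has a synchronicity of 0.78 at the transition state. Where does this structure lie between reactant and product? The saddle point is early, and the path has a single stage.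

Which partner gives electrons on the way to this point? Partner A has given up 0.17 e of charge at the transition state, and partner B has taken up 0.17 e of charge at the transition state. On the cyano nitrogen, the calculation sets N4 with a charge of -0.16 e at the reactant end of the path beside N4 with a charge of -0.27 e at the transition state.

What does it cost to bend each partner into shape, and what is returned by their contact? From here on, energies are given in electronic energy at ωB97M-V/def2-TZVP//B3LYP-D3(BJ)/def2-SVP in the gas phase and a barrier is counted from the separated molecules, unless something else is named. The azide partner requires 19.9 kcal/mol of electronic energy to distort partner A into its transition-state shape at B3LYP-D3(BJ)/def2-SVP in the gas phase. The cyano partner requires 8.5 kcal/mol of electronic energy to distort partner B into its transition-state shape at B3LYP-D3(BJ)/def2-SVP in the gas phase. Between the two bent molecules the calculation finds an electronic interaction energy of -19.1 kcal/mol between the two distorted partners at the transition state at B3LYP-D3(BJ)/def2-SVP in the gas phase.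

How high is the barrier? The computed profile has a barrier that comes to 17.2 kcal/mol above the separated molecules, in electronic energy at ωB97M-V/def2-TZVP//B3LYP-D3(BJ)/def2-SVP in the gas phase. Beside it stands a barrier that comes to 9.2 kcal/mol above the separated molecules, in electronic energy at B3LYP-D3(BJ)/def2-SVP in the gas phase. Where does the step end? The closed ring lies at a -37.6 kcal/mol reaction energy between the separate, relaxed molecules of the two sides, in electronic energy at ωB97M-V/def2-TZVP//B3LYP-D3(BJ)/def2-SVP in the gas phase.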